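What sits where, straight off the drawing: `C[C:1]1=[N+:4]([O-:8])CCC1.C[C:6]([N+](=O)[O-])=[CH2:2]>>C[C@:1]12CCC[N:4]1[O:8][CH2:2][C@:6]2(C)[N+](=O)[O-]`. On the left, `C[C:1]1=[N+:4]([O-:8])CCC1` has a methyl group on C1, and C1 is double-bonded to N4. N4 carries a formal plus charge and is bonded to O8, which carries a formal minus charge. C1, N4 and O8 form a three-atom chain with its ends at C1 and O8. The remaining ring positions are three methylene groups, and the ring as drawn has five atoms. The partner `C[C:6]([N+](=O)[O-])=[CH2:2]` has a methyl group and a nitro group on C6, and C2 is a methylene end, double-bonded to C6. C1 and C6, the carbons that have to join, each carry a methyl group; the nitro group stands on C6, and C2 carries hydrogens alone.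

As drawn, from left to right, this step is a 1,3-dipolar cycloaddition of a nitrone to an alkene.

Two bonds form: C1-C6 joins the two carbons, and O8-C2 joins the oxygen to the methylene end. C1-N4 drops to a single bond, and C6-C2 drops to a single bond. The product as drawn is `C[C@:1]12CCC[N:4]1[O:8][CH2:2][C@:6]2(C)[N+](=O)[O-]`. There C1 is bonded to its methyl group, its ring carbon, N4 and C6, while C6 is bonded to its methyl group, the nitro group, C1 and C2. N4 is neutral and bonded to O8, and O8 is bonded to C2.

Conventions for everything below: here the level is B3LYP-D3(BJ)/def2-SVP in the gas phase, energies are told in electronic energy and a barrier is measured from the complex of the two partners, save where something else is named. Also, the charges are IAO charges and the bond orders are of Wiberg's kind, in the IAO basis.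

Now the path. The atoms to watch are C1 and C6, then O8 and C2. 2% of the way along the stretch of the path in which the bonds change, the electronic energy at B3LYP-D3(BJ)/def2-SVP in the gas phase lies 4.2 kcal/mol above the complex of the two partners; C1-C6 measures 2.98 Å (bond order 0.04), O8-C2 measures 2.34 Å (0.13).

Where does the transition state lie? The transition state lies at 50% of the stretch of the path in which the bonds change. Its shape is exo. The calculation gives this saddle point a barrier of 15.7 kcal/mol above the complex of the two partners, in electronic energy at B3LYP-D3(BJ)/def2-SVP in the gas phase. Beside it stands a barrier of 15.5 kcal/mol above the complex of the two partners, in electronic energy at ωB97M-V/def2-TZVP//B3LYP-D3(BJ)/def2-SVP in the gas phase.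

How far have the forming bonds come at the transition state? Early or late is judged here by the bond orders: on average the two forming bonds have come 45% of their way at the transition state (early under 40%, late over 60%), which makes it central; the place on the way, in per cent of the stretch, is a second measure.

Do C1-C6 and O8-C2 change together or one after the other? Along the path C1-C6 lags behind O8-C2. O8-C2 has made half of its change by 42% of the stretch of the path in which the bonds change, and C1-C6 has made half of its change by 69% of that stretch. As for the overall course, along the path the bonds change in one stage.

Now C1-C6 and O8-C2 once more. 75% of the way along the stretch of the path in which the bonds change, the electronic energy at B3LYP-D3(BJ)/def2-SVP in the gas phase lies 10.7 kcal/mol above the complex of the two partners; C1-C6 measures 2.14 Å (bond order 0.54), O8-C2 measures 1.51 Å (0.85).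

The point at 75% of that stretch is not the path's end: its energy stands 18.0 kcal/mol above the minimum at the product end of the path. The step as drawn comes out with a reaction energy of -7.3 kcal/mol between the minima at the two ends of the path, in electronic energy at B3LYP-D3(BJ)/def2-SVP in the gas phase. B3LYP-D3(BJ)/def2-SVP puts this step's reaction energy too high: on the same geometries ωB97M-V/def2-TZVP gives -16.9 kcal/mol.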